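In `C[Si](C)(C)C[CH2:4][C:3](=O)[CH:8]=[N+:7]=[N-:6]>>C[Si](C)(C)C[CH2:4][CH:8]=[C:3]=O.[N:7]#[N:6]`, the carbonyl carbon C3 stands directly next to the diazo carbon C8, and the methylene carbon C4 stands on the other side of C3. As drawn, from left to right, this step is a Wolff rearrangement. The reactant is an open chain with no ring. At its far end sits a trimethylsilyl group: silicon bears three methyl groups and an unlabelled methylene carbon, and that methylene carbon is bonded to C4. Two carbon atoms, the unlabelled methylene and C4, therefore separate silicon from C3. C4 bears two hydrogens. C3 bears a doubly bonded oxygen and has C4 and C8 as its carbon neighbours. C8 bears one hydrogen and is doubly bonded to N7. N7 carries a formal positive charge, and the terminal nitrogen N6 a formal negative charge, so the molecule as a whole is neutral. No bond to silicon changes, and the carbon-oxygen bond is drawn double on both sides of the arrow. The C8-N7 bond breaks, which separates N7 and N6 from the carbon chain as a molecule of dinitrogen. The N7-N6 link, drawn double in the reactant, is drawn triple in that product. The C4-C3 bond also breaks, and in the same step the new bond C4-C8 forms. The C3-C8 bond rises to a double bond. The carbon product is an open-chain ketene, and what is new in it is the pair of adjacent double bonds at C3: this carbon now bears the oxygen and C8 and nothing else, while C8 bears C4 and one hydrogen. B3LYP-D3(BJ)/def2-SVP for energies, geometries and harmonic frequencies alike, an ideal gas at 298.15 K and 1 atm; in this class one molecule passes through the saddle point, and barriers count from the reactant at its lowest located minimum. Added here are the changes in zero-point energy and thermal enthalpy and the entropy term, which is minus the temperature times the change in entropy. In electronic energy 44.4 kcal/mol, in free energy 37.7 kcal/mol: this reaction's correction comes to -6.7 kcal/mol. One molecule keeps its translation and nearly all its rotation: the entropy term alone comes to -3.6 kcal/mol. Four in five of 104 counted reactions of the class show a correction from -5.6 kcal/mol to -3.6 kcal/mol, median -4.9 kcal/mol; here it lies under that range. For a further reaction of the class: its electronic barrier less 4.9 kcal/mol, margin 1.3 kcal/mol: enough in at least four of five counted reactions. 44.4 kcal/mol less 4.9 kcal/mol leaves 39.5 kcal/mol; computed: 37.7 kcal/mol; the gap, 1.8 kcal/mol, lies outside the margin. With the geometries unchanged, a better level, ωB97M-V/def2-TZVP, gives this step an electronic barrier of 32.4 kcal/mol.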